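Student: When this azide meets this alkyne, where does the path reach its top, and how far have the new bonds come there?

Tutor: Let us take it slowly and begin with the groups on the reacting atoms, in the reaction as drawn: `O=[N+]([O-])c1ccc([N:4]=[N+:8]=[N-:6])cc1.COC(=O)C[C:3]#[CH:2]>>COC(=O)C[c:3]1[n:4](-c2ccc([N+](=O)[O-])cc2)[n:8][n:6][cH:2]1`. On the azide, the chain N4, N8, N6 runs out from a benzene ring. N4 is the nitrogen bonded to that ring, and the ring carries a nitro group at the position opposite. N8 is the middle nitrogen, with the formal plus charge, and N6 is the outer one, with the formal minus charge. On the alkyne, C2 is the end carbon and carries a hydrogen. C3 is the inner carbon and carries a methylene group, which in turn is bonded to the ester group.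

Now compare the two sides. In the product N4 is bonded to C3 and N6 to C2, so two bonds form, N4-C3 and N6-C2. The product holds a five-membered ring of three nitrogens and two carbons. The benzene ring stays on N4 and the methylene group stays on C3, so those two groups stand on neighbouring ring atoms. C2 keeps its hydrogen.

The step drawn here, read from left to right, is a 1,3-dipolar cycloaddition of an azide to an alkyne. The path runs in one stage. Three things are open for us: where the transition state lies, how high it stands, and how far the two forming bonds have come there.

We need two conventions for the numbers. The level is B3LYP-D3(BJ)/def2-SVP in the gas phase, the energies are given in electronic energy and a barrier is counted from the complex of the two partners, unless something else is named. Also, bond orders are Wiberg bond orders in the IAO basis.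

Now walk along the path. Take the pairs N4 with C3 and N6 with C2: at 26% of the stretch of the path in which the bonds change, the electronic energy at B3LYP-D3(BJ)/def2-SVP in the gas phase is 21.4 kcal/mol above the complex of the two partners, with N4-C3 at 2.31 Å (bond order 0.21), N6-C2 at 2.12 Å (0.30).

Where does the transition state lie? The transition state comes at 29% of the stretch of the path in which the bonds change.

How high does it stand? It carries a barrier that comes to 21.6 kcal/mol in electronic energy above the complex of the two partners at B3LYP-D3(BJ)/def2-SVP in the gas phase. Beside it stands a barrier that comes to 25.7 kcal/mol in electronic energy above the complex of the two partners at ωB97M-V/def2-TZVP//B3LYP-D3(BJ)/def2-SVP in the gas phase.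

How far have the two forming bonds come there? The two forming bonds have made 23% of their change in bond order at the transition state, on average: by that measure (under 40% early, over 60% late) it is early; where it lies on the way, in per cent of the stretch, is another measure.

Stay with the atoms of the coming ring. C3-C2 is drawn as a triple bond in the alkyne and as a ring bond in the product, and N8-N6 also lies in that ring.

Return to the same pairs, N4 with C3 and N6 with C2: at 49% of the stretch of the path in which the bonds change, the electronic energy at B3LYP-D3(BJ)/def2-SVP in the gas phase is 14.3 kcal/mol above the complex of the two partners, with N4-C3 at 2.08 Å (bond order 0.48), N6-C2 at 1.81 Å (0.69).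

In the calculation, the point at 49% of that stretch is not the path's end: its energy stands 74.2 kcal/mol above the minimum at the product end of the path. The step as a whole comes out with a -59.9 kcal/mol reaction energy in electronic energy between the minima at the two ends of the path at B3LYP-D3(BJ)/def2-SVP in the gas phase.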